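`C/[N+:7]([CH2-:2])=[CH:4]/C#N.C1CC1[CH:6]=[CH2:1]>>C[N:7]1[CH2:2][CH2:1][C@@H:6](C2CC2)[C@@H:4]1C#N`

`C/[N+:7]([CH2-:2])=[CH:4]/C#N.FC(F)(F)[CH:6]=[CH2:1]>>C[N:7]1[CH2:2][CH2:1][C@H:6](C(F)(F)F)[C@H:4]1C#N`

Taken from left to right as drawn, the one reaction is a 1,3-dipolar cycloaddition of an azomethine ylide to an alkene and so is the other.

The one change between the two reactions stands on C6 of the alkene: the cyclopropyl member carries a cyclopropyl group there, the trifluoromethyl member a trifluoromethyl group. On the left-hand side of each reaction stand two molecules. One is the same azomethine ylide in both: N7 bears a methyl group, a positive charge and a double bond to C4, which carries the cyano group, and its other neighbour is C2, a methylene end with a negative charge. The other is the alkene, with C6 doubly bonded to the terminal carbon C1. The right-hand side of each reaction is one neutral molecule with a five-membered ring of one nitrogen and four carbons. Its ring runs N7, C2, C1, C6, C4 and back to N7. It has two bonds that the left-hand side lacks: C4-C6 and C2-C1. No bond breaks. C6-C1 drops to a single bond, and the double bond between nitrogen and carbon in the ylide is a single bond on the right-hand side, where the charges are gone. The changed group is attached to C6, an atom of the new bond C4-C6, on both sides of each reaction. On the right-hand side it stands on the ring, next to C4 and its cyano group.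

The four numbers rest on the structures optimised at B3LYP-D3(BJ)/def2-SVP; a difference of 1.0 kcal/mol or less is too close to call; above that, the lower reaction energy is the more negative or less positive one; the four reaction energies are electronic energies, computed for the gas phase; both reaction energies are defined alike: the difference between the separate, relaxed molecules of the two sides, with the left-hand side subtracted.

For the reaction energy at B3LYP/def2-SVP the calculation returns -49.3 kcal/mol for the cyclopropyl member and -52.8 kcal/mol for the trifluoromethyl member, so that the trifluoromethyl member lies 3.5 kcal/mol lower.

The cyclopropyl member has a reaction energy of -57.1 kcal/mol at B3LYP-D3(BJ)/def2-SVP, the trifluoromethyl member one of -59.8 kcal/mol, so that the trifluoromethyl member lies 2.7 kcal/mol lower.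

The trifluoromethyl member's reaction energy less the cyclopropyl member's equals the energy of an exchange on paper, in which the trifluoromethyl member's reaction runs forwards and the cyclopropyl member's backwards.

Between B3LYP/def2-SVP and B3LYP-D3(BJ)/def2-SVP the shifts in reaction energy are -7.8 kcal/mol for the cyclopropyl member, -7.0 kcal/mol for the trifluoromethyl member; the difference was -3.5 kcal/mol and becomes -2.7 kcal/mol: a change of 0.8 kcal/mol.

For this class the count runs over 381 pairs, which draw on 354 reactions: one reaction energy shifts by 7.8 kcal/mol and a pair's difference by 0.7 kcal/mol (median sizes); in eight pairs out of ten the difference changes by 1.3 kcal/mol at most; a lower member can be named at B3LYP/def2-SVP in 302 pairs: at B3LYP-D3(BJ)/def2-SVP the same member is lower in 269, the other in 2, and the call is too close in 31; this pair is part of that count.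

Looking ahead to the next pair of this class, the difference at B3LYP-D3(BJ)/def2-SVP can be put equal to the one at B3LYP/def2-SVP, a rule that is off by 1.3 kcal/mol or less eight times out of ten; the ranking is kept in 269 of 302 ranked pairs; single reaction energies are shifted at least twice as much, 7.8 kcal/mol against 0.7 kcal/mol in the median; the 1.3 kcal/mol reflects how the differences scatter, not how accurate either level is.

This pair: a change of 0.8 kcal/mol in the difference, within the 1.3 kcal/mol that covers eight pairs in ten; at B3LYP/def2-SVP as at B3LYP-D3(BJ)/def2-SVP, the lower reaction energy belongs to the trifluoromethyl member.

How often such an estimate holds was counted on some computed cases of the class; for further cases it may hold less often.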